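`O=[S@@:5]1[CH2:1][CH:4]=[CH:7][CH2:9][O:8]1>>O=[S:5]=[O:8].[CH2:1]=[CH:4][CH:7]=[CH2:9]`

`O=[S@:5]1[CH2:1][C:4](c2cccc(C(F)(F)F)c2)=[CH:7][CH2:9][O:8]1>>O=[S:5]=[O:8].FC(F)(F)c1cccc([C:4](=[CH2:1])[CH:7]=[CH2:9])c1`

The pair shown is made of two reactions of a single class: from left to right as drawn, a retro-hetero-Diels-Alder loss of sulfur dioxide from a sultine to a diene each time.

The two left-hand structures differ at one position: C4 bears a hydrogen atom in the hydrogen member and a 3-(trifluoromethyl)phenyl group in the 3-(trifluoromethyl)phenyl member. The left-hand side of each reaction holds one molecule, a sultine with a six-membered ring of S5, C1, C4, C7, C9 and O8, in which C4 and C7 are doubly bonded and S5 carries an exocyclic oxygen atom. The right-hand side holds two molecules: sulfur dioxide, made of S5, O8 and that exocyclic oxygen atom, and an open-chain diene of C1, C4, C7 and C9. The bond changes are the same in both members. C1-S5 and C9-O8 break, and the ring is gone. C1-C4 rises to a double bond, C7-C9 rises to a double bond, and O8-S5 rises to a double bond. C4-C7 drops to a single bond. The 3-(trifluoromethyl)phenyl group stands on C4 on both sides, joined to it by a single bond: a ring carbon on the left-hand side, an inner carbon of the diene on the right-hand side. C4 is itself an atom whose bonds change, as one end of both C1-C4 and C4-C7. C1, which loses S5, is its direct neighbour; C9, which loses O8, lies two bonds from it, by way of C7.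

The reaction energies compared come from the single level B3LYP-D3(BJ)/def2-SVP, for the gas phase; a difference of 1.0 kcal/mol or less is too close to call; above that, the lower reaction energy is the more negative or less positive one; structures are not part of the comparison: reactants and products are those of B3LYP-D3(BJ)/def2-SVP, and so are the harmonic frequencies; either member's reaction energy is a difference between the separate, relaxed molecules of the two sides: right-hand side less left-hand side; in the free energies the temperature is 298.15 K and each molecule is an ideal gas at 1 atm; one molecule ends as two in both reactions: translation and rotation are gained at the cost of vibration, a gain of entropy that the free energy counts and the electronic energy does not.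

The hydrogen member has a reaction energy of 14.4 kcal/mol in electronic energy, the 3-(trifluoromethyl)phenyl member one of 16.1 kcal/mol, so that the hydrogen member lies 1.7 kcal/mol lower.

In free energy the reaction energy of the hydrogen member is -1.6 kcal/mol and that of the 3-(trifluoromethyl)phenyl member -0.2 kcal/mol; the hydrogen member's reaction energy is the lower of the two, by 1.4 kcal/mol.

The 3-(trifluoromethyl)phenyl member's reaction energy less the hydrogen member's equals the energy of an exchange on paper, in which the 3-(trifluoromethyl)phenyl member's reaction runs forwards and the hydrogen member's backwards.

Between electronic energy and free energy the shifts in reaction energy are -16.0 kcal/mol for the hydrogen member, -16.3 kcal/mol for the 3-(trifluoromethyl)phenyl member; with its sign, the difference is +1.7 kcal/mol before and +1.4 kcal/mol after the change, 0.3 kcal/mol apart.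

In this class, where 240 pairs of 221 reactions are counted, the median shift of a reaction energy is 16.3 kcal/mol in size, the median change of a difference 0.4 kcal/mol; eight in ten differences change by 0.7 kcal/mol or less; a lower member can be named in electronic energy in 132 pairs: in free energy the same member is lower in 121, the other in none, and the call is too close in 11; this pair was itself counted.

If a further pair from the class is to be judged, carry the difference in electronic energy over unchanged; eight times out of ten the difference in free energy lies within 0.7 kcal/mol of that; the ranking is kept in 121 of 132 ranked pairs; one reaction energy alone shifts by 16.3 kcal/mol in the median, at least double the 0.4 kcal/mol of a difference; the counts compare one setting with the other and give no verdict on the harmonic treatment.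

This pair: a change of 0.3 kcal/mol in the difference, within the 0.7 kcal/mol that covers eight pairs in ten; in electronic energy as in free energy, the lower reaction energy belongs to the hydrogen member.

How often such an estimate holds was counted on some computed cases of the class; for further cases it may hold less often.

A basis as small as def2-SVP describes oxidised sulfur poorly. The electronic reaction energies are better taken from ωB97M-V/def2-TZVP, which on the same geometries gives +8.8 kcal/mol for the hydrogen member and +9.8 kcal/mol for the 3-(trifluoromethyl)phenyl member.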